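`C[C@:2](C(F)(F)C(F)(F)F)([CH2:8][CH:3]=[CH2:7])[CH:4]=[CH2:1]>>C/[C:2](C(F)(F)C(F)(F)F)=[CH:4]\[CH2:1][CH2:7][CH:3]=[CH2:8]`

`C[C@:2](OC(F)(F)F)([CH2:8][CH:3]=[CH2:7])[CH:4]=[CH2:1]>>C/[C:2](OC(F)(F)F)=[CH:4]\[CH2:1][CH2:7][CH:3]=[CH2:8]`

As drawn, from left to right, either reaction is a Cope rearrangement.

What stays the same in the pentafluoroethyl member and the trifluoromethoxy member is the reacting chain of six atoms: C1, C4, C2, C8, C3 and C7. Each molecule is an open-chain diene built around the quaternary carbon C2. This carbon carries a methyl group, the group that varies and two unsaturated arms: a vinyl arm, in which C4 is double-bonded to C1, and an allyl arm, in which the methylene carbon C8 is joined to C3 and C3 is double-bonded to C7. In both reactions, the new bond C7-C1 forms between the chain ends and C8-C2 breaks in the same step. C3-C8 rises to a double bond, as does C2-C4, while C7-C3 drops to a single bond, as does C4-C1. The one group changed is the substituent on C2: a pentafluoroethyl group in the pentafluoroethyl member, and a trifluoromethoxy group, attached through its oxygen, in the trifluoromethoxy member. C2 is one end of the breaking bond, so the changed group sits directly on a reacting atom. Each product is again an open-chain diene. C2 keeps the methyl group and the changed group and is double-bonded to C4, while the methylene carbons C1 and C7 lead on to C3, which ends the chain in a double bond to C8.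

At 1.0 kcal/mol or less a gap counts as too close to call; the numbers compared are electronic energies at B3LYP-D3(BJ)/def2-SVP; no structure is optimised anew in the solvent model: the geometries are the gas-phase ones; the two barriers have the same kind of zero: the reactant at its lowest located minimum.

The pentafluoroethyl member's barrier stands at 27.7 kcal/mol and the trifluoromethoxy member's at 32.5 kcal/mol in the gas phase; the pentafluoroethyl member's is the lower by 4.8 kcal/mol.

In a conductor-like polarizable continuum model of toluene, the pentafluoroethyl member has a barrier of 27.8 kcal/mol and the trifluoromethoxy member one of 32.7 kcal/mol; between the two lies a gap of 4.9 kcal/mol, the pentafluoroethyl member being the lower.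

Going from the gas phase to the conductor-like model of toluene, the barrier of the pentafluoroethyl member moves by +0.1 kcal/mol, that of the trifluoromethoxy member by +0.2 kcal/mol; the trifluoromethoxy member's barrier less the pentafluoroethyl member's makes a gap of +4.8 kcal/mol before the change and of +4.9 kcal/mol after, a move of 0.1 kcal/mol.

Across 249 counted pairs of 192 reactions in this class, by size, the median move is 0.1 kcal/mol for a barrier and 0.1 kcal/mol for a gap, and eight gaps of ten move by 0.3 kcal/mol or less; of the 150 pairs whose gap is called in the gas phase, the order in the conductor-like model of toluene is the same in 146, the reverse in none and too close to call in 4; this pair is among those counted.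

As for a further pair of this class, the gap in the conductor-like model of toluene is estimated as the gap in the gas phase, plus or minus 0.3 kcal/mol in eight cases of ten; a barrier by itself moves by 0.1 kcal/mol in the median, no further than a gap (0.1 kcal/mol); these numbers leave aside how near the continuum model comes to the truth.

This pair's own move of the gap, 0.1 kcal/mol, lies within the 0.3 kcal/mol that covers eight cases of ten; the pentafluoroethyl member has the lower barrier in the gas phase and in the conductor-like model of toluene alike: the order holds.

How often such an estimate holds was counted on some computed cases of the class; for further cases it may hold less often.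

With the geometries unchanged, a better level, ωB97M-V/def2-TZVP, gives gas-phase barriers of 34.7 kcal/mol for the pentafluoroethyl member and 39.5 kcal/mol for the trifluoromethoxy member.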